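Let us start with what the forecaster can see: the drawn structures, the bonds that change, the level, the medium and the question asked. What it cannot see is any number from the calculation. We put the same drawing on the board: `C[C:3]1=[CH:4]CC[CH:5]=[CH:9]1.CC(=O)[C:8]#[C:6]C(F)(F)F>>CC(=O)[C:8]1=[C:6](C(F)(F)F)[C@H:4]2CC[C@@H:5]1[CH:9]=[C:3]2C`.

As drawn, from left to right, this step is a Diels-Alder reaction with an alkyne as the dienophile.

Turning an acyl group about its bond to the alkyne carbon can give more than one saddle point, and only one of them is given here, so its barrier is not shown to be the lowest; in a check of twelve reactions of ester and ketone alkynes (b3lyp-d3bj with def2-svp, three starts each, one group turned) two or three were found, the next about as high as the lowest on ten.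

Partner A is `C[C:3]1=[CH:4]CC[CH:5]=[CH:9]1`, which bears C3, C4, C5 and C9, and partner B is `CC(=O)[C:8]#[C:6]C(F)(F)F`, which bears C6 and C8. Let us read the drawing slowly. The ring of partner A holds six carbons, and C3 carries the methyl group. C4 and C5 are the two ends of the diene, with C4 next to C3. On partner B, C8 carries the acetyl group and C6 carries the trifluoromethyl group. Two bonds form, C4-C6 and C5-C8. In the drawing, C3-C9 rises to a double bond, C4-C3 and C9-C5 each drop to a single bond, and C6-C8 goes from triple to double. In the product, C4 and C5 stand joined through three bridges: the two methylene carbons, the pair C3 and C9, and the pair C6 and C8.

Now we retell the forecaster's reasoning, with the board still free of numbers. The forecaster reasoned that the acetyl and trifluoromethyl groups would make the alkyne a strong acceptor for the methyl-bearing diene. The ring should lock the diene s-cis and spare it any conformational penalty. Against that, an alkyne should be somewhat slower than a comparable alkene, and the forecaster argued that joining two molecules would cost entropy. From these points the forecaster inferred a single figure for the barrier in free energy.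

The forecaster then turned to the two forming bonds and expected them to differ in length. It reasoned that the acetyl group would be the stronger conjugative acceptor. It mistakenly inferred that C8 would be the more electrophilic alkyne carbon, though such an acceptor makes the far carbon, C6, the more electrophilic one, and it expected that the unsubstituted terminus C5 would reach C8 readily. The forecaster expected C5-C8 to form earlier and to be the shorter bond. It expected C4-C6 to lag and to be the longer one. The transition state was expected to be early because the step should be strongly exergonic. Both forming bonds should still be long there.

We wipe that side of the board and go to the calculation. Unless something else is named, barriers are counted from the separated molecules and given in free energy (harmonic, 1 M), in the gas phase, at ωB97M-V/def2-TZVP//B3LYP-D3(BJ)/def2-SVP.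

We begin with the separate molecules. Among their frontier orbitals the calculation places the HOMO of partner A at -5.7 eV at B3LYP-D3(BJ)/def2-SVP and the LUMO of partner B at -2.5 eV at B3LYP-D3(BJ)/def2-SVP. The gap from the HOMO of partner B to the LUMO of partner A at B3LYP-D3(BJ)/def2-SVP, 7.3 eV, is larger than the gap from the HOMO of partner A to the LUMO of partner B at B3LYP-D3(BJ)/def2-SVP, 3.3 eV.

Now the energies of the step. Over the whole step the calculation arrives at a reaction energy of -42.1 kcal/mol between the separate, relaxed molecules of the two sides, in free energy (harmonic, 1 M) at ωB97M-V/def2-TZVP//B3LYP-D3(BJ)/def2-SVP in the gas phase. The climb comes out as a 23.7 kcal/mol barrier above the separated molecules, in free energy (harmonic, 1 M) at ωB97M-V/def2-TZVP//B3LYP-D3(BJ)/def2-SVP in the gas phase. The blind forecast of 24.0 kcal/mol for the barrier in free energy (harmonic, 1 M) above the separated molecules at ωB97M-V/def2-TZVP//B3LYP-D3(BJ)/def2-SVP in the gas phase came out 0.3 kcal/mol too high, which counts as a hit.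

Let us look at the saddle point itself. The optimised structure has a single imaginary frequency of 370i cm-1, and the path has a single stage. At the transition state the reacting atoms form a ring of six atoms.

We walk round that ring, starting at the trifluoromethyl carbon, where the computed structure has C4-C6 measuring 2.03 Å at the transition state. The forecast of 2.38 Å for C4-C6 came out 0.35 Å too long.

Across the ring, at the acetyl carbon, we read C5-C8 measuring 2.78 Å. The forecast of 2.20 Å for C5-C8 came out 0.58 Å too short.

For scale, the other end of the path has C4-C6 measuring 1.52 Å at the product end of the path and C5-C8 measuring 1.53 Å.

Lengths are one measure, and we want a second. By bond order is meant the Wiberg bond order in the IAO basis, by charge the IAO charge, at B3LYP-D3(BJ)/def2-SVP.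

Back at the transition state, the two new bonds carry a bond order of 0.41 for C4-C6 at the transition state and a bond order of 0.12 for C5-C8. Around the old diene we find a bond order of 1.40 for C4-C3, a bond order of 1.25 for C3-C9 and a bond order of 1.64 for C9-C5. The alkyne pair stands at a bond order of 2.32 for C6-C8.

Next we ask how the two new bonds relate along the path. Along the path C5-C8 lags behind C4-C6. The imaginary mode speaks to the same pair: of the stretching of the two forming bonds in the imaginary mode, C4-C6 makes up 94%.

What passes between the two molecules? At the saddle point, partner A has given up 0.29 e of charge at the transition state, and partner B has taken up 0.29 e of charge at the transition state.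

The last question on the board is how far along the path this point lies. C4-C6 has made 41% of its change in bond order at the transition state, and C5-C8 has made 12% of its change in bond order. On average the two forming bonds stand at 27% of their change in bond order.

The blind forecast that the transition state would be early holds: the transition state is early.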